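The groups at the reacting atoms can be read from the step as drawn: `C[C:8]#[N+:2][N-:7]c1ccc([N+](=O)[O-])cc1.COC(=O)[C:6]#[N:4]>>COC(=O)[c:6]1[n:7](-c2ccc([N+](=O)[O-])cc2)[n:2][c:8](C)[n:4]1`. The step drawn here, read from left to right, is a 1,3-dipolar cycloaddition of a nitrile imine to a cyano group. In the nitrile imine, `C[C:8]#[N+:2][N-:7]c1ccc([N+](=O)[O-])cc1`, C8 bears a methyl group and N7 bears a phenyl ring with a nitro group in the para position; N2, between them, carries no substituent. C8 is triple-bonded to N2, and N2 is singly bonded to N7, with a formal plus on N2 and a formal minus on N7. The other reactant, `COC(=O)[C:6]#[N:4]`, is a methyl ester whose carbonyl carbon carries the cyano group: C6 is the cyano carbon, joined to that carbonyl carbon, and N4 is the terminal nitrogen. The product, `COC(=O)[c:6]1[n:4][c:8](C)[n:2][n:7]1-c1ccc([N+](=O)[O-])cc1`, is a triazole, with a five-membered ring whose atoms run C6, N7, N2, C8 and N4. Two bonds are new on the product side. C8-N4 forms between the methyl-bearing carbon and the terminal nitrogen of the cyano group. N7-C6 forms between the aryl-bearing nitrogen and the ester-bearing carbon. No atom leaves either partner, and no bond is gone: C8-N2 and N4-C6 are drawn as triple bonds on the reactant side and as ring bonds on the product side. The formal plus and minus have no counterpart in the ring as drawn, where N7 has three neighbours and N2 has two. The comparison is of electronic energies in the gas phase; reaction energies are differences between the separate, relaxed molecules of the two sides; the two levels differ in how the energy is computed, not in the structures: the geometries are those of B3LYP-D3(BJ)/def2-SVP. At M06-2X/def2-TZVP this step's reaction energy is -78.2 kcal/mol; at ωB97M-V/def2-TZVP it is -83.0 kcal/mol; the shift is -4.8 kcal/mol. Among the 76 steps counted for this class, the shift has its median at -2.8 kcal/mol; -3.8 kcal/mol to -1.9 kcal/mol holds eight of ten; this step is among those counted and lies under that span. As to a further step of the class, take 2.8 kcal/mol off the value at M06-2X/def2-TZVP, and the result estimates that step's reaction energy at ωB97M-V/def2-TZVP; 1.0 kcal/mol is the margin, that span's farthest reach from its median; it is the shift's spread that the margin measures: how near either level comes to the true value is another matter. For this step the rule yields -78.2 kcal/mol less 2.8 kcal/mol, that is -81.0 kcal/mol, against -83.0 kcal/mol at ωB97M-V/def2-TZVP; the difference, 2.0 kcal/mol, is outside the margin; without the median shift the two values lie 4.8 kcal/mol apart.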